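`CCOC(=O)[C:4]1=[CH:1][CH:7]=[C:9](C)[CH2:2][S:5](=O)(=O)[CH2:8]1`

I start with what sits around the sulfur. S5 carries two oxygens and is bonded to two methylene carbons, C2 and C8. C8 is bonded to C4, and C4 carries the ester group. C2 is bonded to C9, and C9 carries a methyl group. C4 is double-bonded to C1, C7 is double-bonded to C9, and C1 is bonded to C7. That makes a ring of seven atoms. I write the step down: `CCOC(=O)[C:4]1=[CH:1][CH:7]=[C:9](C)[CH2:2][S:5](=O)(=O)[CH2:8]1>>CCOC(=O)[C:4](/[CH:1]=[CH:7]\[C:9](C)=[CH2:2])=[CH2:8].O=[S:5]=O`. The step drawn here, read from left to right, is a cheletropic loss of sulfur dioxide from a 2,7-dihydrothiepine 1,1-dioxide to a hexa-1,3,5-triene whose middle double bond is cis along the chain.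

Now the bonds. C2-S5 breaks. C8-S5 breaks. That is two bonds lost at sulfur. C2-C9, C4-C8 and C7-C1 each rise to a double bond. C9-C7 and C1-C4 each drop to a single bond.

Here I turn to a blind forecast. The forecaster reasoned that the growing triene should reach its geometry without much distortion. The forecaster guessed a figure for the barrier from that. The forecaster argued that a developing center at C8 would be stabilised by the ester carbonyl, but was probably mistaken, as the ester sits on C4, the middle carbon of the allyl unit, and is only cross-conjugated with that center. It expected weaker help at C2 from the methyl group. It expected C8-S5 to stretch earlier, with C2-S5 following. It reasoned that the second bond should have no cause to survive once the first was largely gone. It expected a single passage over one transition state with no intermediate. It expected that transition state to be central, with both bonds stretched and neither gone.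

I commit to the path now. What follows is electronic energy at B3LYP-D3(BJ)/def2-SVP in the gas phase wherever nothing else is named, with each barrier counted from the minimum at the reactant end of the path. By bond order is meant the Wiberg bond order in the IAO basis. I fix my eye on C2-S5 and C8-S5. At 2% of the stretch of the path in which the bonds change the electronic energy at B3LYP-D3(BJ)/def2-SVP in the gas phase is 5.9 kcal/mol above the minimum at the reactant end of the path, with C2-S5 at 1.84 Å (bond order 0.72), C8-S5 at 1.98 Å (0.65).

Where does the transition state lie? The transition state lies at 52% of the stretch of the path in which the bonds change. The blind forecast that the transition state would be central does not hold: the two breaking bonds have made 62% of their change in bond order at the transition state, on average: by that measure (under 40% early, over 60% late) it is late; where it lies on the way, in per cent of the stretch, is another measure.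

How high is the climb? The calculation gives a barrier in electronic energy above the minimum at the reactant end of the path at ωB97M-V/def2-TZVP//B3LYP-D3(BJ)/def2-SVP in the gas phase that comes to 37.6 kcal/mol. Beside it stands a barrier in electronic energy above the minimum at the reactant end of the path at B3LYP-D3(BJ)/def2-SVP in the gas phase that comes to 21.3 kcal/mol. The blind forecast of 27.0 kcal/mol for the barrier in electronic energy above the minimum at the reactant end of the path at B3LYP-D3(BJ)/def2-SVP in the gas phase lies 5.7 kcal/mol over the calculated value.

Do C2-S5 and C8-S5 change together, or one after the other? C8-S5 is half changed at 35% of the stretch of the path in which the bonds change, and C2-S5 is half changed at 53% of that stretch. At the transition state, C2-S5 is less advanced than C8-S5. The blind forecast that C8-S5 would change before C2-S5 along the path holds: along the path C2-S5 lags behind C8-S5. On the shape of the profile, the forecast that the path would run in one stage holds: the path has a single stage.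

Next I return to C2-S5 and C8-S5. At 99% of the stretch of the path in which the bonds change the electronic energy at B3LYP-D3(BJ)/def2-SVP in the gas phase is 15.9 kcal/mol above the minimum at the reactant end of the path, with C2-S5 at 2.69 Å (bond order 0.11), C8-S5 at 2.94 Å (0.03). At 99% of that stretch the path is not yet at its end: the energy there lies 2.2 kcal/mol above the minimum at the product end of the path. The calculation closes with a 13.7 kcal/mol reaction energy in electronic energy between the minima at the two ends of the path at B3LYP-D3(BJ)/def2-SVP in the gas phase. With the geometries unchanged, a better level, ωB97M-V/def2-TZVP, gives this step a reaction energy of +24.0 kcal/mol.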